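Look at the two partners as drawn. In the ketene `CC(C)[C:7](C)=[C:4]=O`, C7 carries a methyl group and an isopropyl group, and C4 next to it carries only its oxygen. In the aldehyde `C1CC1[CH:8]=[O:3]`, C8 carries a hydrogen and a cyclopropyl ring, and O3 is the carbonyl oxygen bonded to C8. The product `CC(C)[C@@:7]1(C)[C:4](=O)[O:3][C@@H:8]1C1CC1` has a four-membered ring of three carbons and one oxygen. Reading across the arrow, C7-C8 forms, C4-O3 forms, C7-C4 drops to a single bond and C8-O3 drops to a single bond.

All of that comes from the drawing. What the drawing leaves open is the price. How high is the saddle point between these partners and this ring? And when somebody quotes one figure for it, which figure is meant?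

One convention has to come first: barriers are counted from the separated molecules; unless something else is named they are given in electronic energy, in the gas phase, at ωB97M-V/def2-TZVP//B3LYP-D3(BJ)/def2-SVP. For this ring closure the calculation gives a barrier in electronic energy above the separated molecules at ωB97M-V/def2-TZVP//B3LYP-D3(BJ)/def2-SVP in the gas phase that comes to 27.8 kcal/mol.

Now bring in the vibrations, one term at a time. With the zero-point correction in place, the step stands at a barrier in electronic energy with zero-point energy above the separated molecules at ωB97M-V/def2-TZVP//B3LYP-D3(BJ)/def2-SVP in the gas phase that comes to 28.7 kcal/mol. The enthalpy of activation is the difference in heat content between the saddle point and the separated molecules at a given temperature. For this pair the computed figure is a barrier in enthalpy above the separated molecules at ωB97M-V/def2-TZVP//B3LYP-D3(BJ)/def2-SVP in the gas phase that comes to 28.1 kcal/mol. Free energy comes next, and the calculation has a barrier in free energy (harmonic, 1 atm) above the separated molecules at ωB97M-V/def2-TZVP//B3LYP-D3(BJ)/def2-SVP in the gas phase that comes to 41.7 kcal/mol. Changing how the low modes are handled gives a barrier in free energy (low modes after Grimme, 1 atm) above the separated molecules at ωB97M-V/def2-TZVP//B3LYP-D3(BJ)/def2-SVP in the gas phase that comes to 42.3 kcal/mol. The standard state is the remaining choice: here the calculation has a barrier in free energy (harmonic, 1 M) above the separated molecules at ωB97M-V/def2-TZVP//B3LYP-D3(BJ)/def2-SVP in the gas phase that comes to 39.8 kcal/mol and, with the low modes treated as before, a barrier in free energy (low modes after Grimme, 1 M) above the separated molecules at ωB97M-V/def2-TZVP//B3LYP-D3(BJ)/def2-SVP in the gas phase that comes to 40.4 kcal/mol.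

What do other methods say about the same saddle point? Back in plain electronic energy, the barrier in electronic energy above the separated molecules in the gas phase, always with the saddle point and the minima on both sides as optimised at B3LYP-D3(BJ)/def2-SVP, comes to 24.2 kcal/mol at B3LYP-D3(BJ)/def2-SVP, 30.3 kcal/mol at B3LYP/6-31G(d), 28.9 kcal/mol at M06-2X/def2-TZVP, 29.8 kcal/mol at ωB97X-D/def2-TZVP and 27.8 kcal/mol at ωB97M-V/def2-TZVP. Taken one at a time against the level that produced the geometries, in electronic energy in the gas phase, the change from B3LYP-D3(BJ)/def2-SVP to B3LYP/6-31G(d)//B3LYP-D3(BJ)/def2-SVP raises the barrier, counted from the separated molecules, by 6.1 kcal/mol. Next, in electronic energy in the gas phase, the change from B3LYP-D3(BJ)/def2-SVP to M06-2X/def2-TZVP//B3LYP-D3(BJ)/def2-SVP raises the barrier, counted from the separated molecules, by 4.7 kcal/mol. For the third comparison, in electronic energy in the gas phase, the change from B3LYP-D3(BJ)/def2-SVP to ωB97X-D/def2-TZVP//B3LYP-D3(BJ)/def2-SVP raises the barrier, counted from the separated molecules, by 5.6 kcal/mol.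

What remains is a surrounding medium. For the first solvent, going from the gas phase to a conductor-like polarizable continuum model of acetonitrile at B3LYP-D3(BJ)/def2-SVP, in electronic energy, moves the barrier, counted from the separated molecules, by 0.4 kcal/mol, which counts as about the same. With the other model of that solvent, going from the gas phase to the SMD (solvation model based on density) continuum model of acetonitrile at B3LYP-D3(BJ)/def2-SVP, in electronic energy, moves the barrier, counted from the separated molecules, by 0.3 kcal/mol, which counts as about the same. Turning to the second solvent, going from the gas phase to a conductor-like polarizable continuum model of toluene at B3LYP-D3(BJ)/def2-SVP, in electronic energy, moves the barrier, counted from the separated molecules, by 0.1 kcal/mol, which counts as about the same. With its other model, going from the gas phase to the SMD (solvation model based on density) continuum model of toluene at B3LYP-D3(BJ)/def2-SVP, in electronic energy, moves the barrier, counted from the separated molecules, by 0.7 kcal/mol, which counts as about the same.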